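Notes on one step, for rereading later: `C[C:6](=[O:4])[C@H:3](c1ccccn1)[SiH:1](C)C>>C/[C:6]([O:4][SiH:1](C)C)=[CH:3]\c1ccccn1`.

On seeing these structures the forecaster thought of silicon sliding from C3 over to O4 across the carbonyl group. As drawn, from left to right, this step is a 1,3-shift of a silyl group from carbon to oxygen.

The drawing, for the record. On the left, Si1 carries two methyl groups and a hydrogen and is bonded to C3. C3 also holds a hydrogen and the pyridyl ring, attached at the ring carbon next to the nitrogen, and it is joined to the carbonyl carbon C6. C6 bears a methyl group and the double bond to O4. On the right, Si1 is bonded to O4, and C3 and C6 share a double bond. The Si1-O4 bond forms and the Si1-C3 bond breaks, C3-C6 rises to a double bond, and C6-O4 drops to a single bond. Nothing leaves the molecule and nothing joins it.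

The forecaster reasoned that the barrier would depend largely on how well C3 could tolerate negative charge as its bond to silicon loosened. It reasoned that the pyridyl ring would help here. The forecaster thought that the developing carbanion character on C3 would spread into the ring and onto its nitrogen. The forecaster judged that the methyl group on C6 would do little. The forecaster argued that the strong affinity of oxygen for silicon should make the step clearly favourable. The forecaster concluded that a stabilised carbanion and a favourable product should give a moderate barrier.

The geometry came next in that reasoning. The bond from silicon to carbon should be substantially stretched at the transition state. The bond from silicon to oxygen should be largely formed by then. Both bonds would be partway along, so the transition state should sit centrally between reactant and product.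

Now the energies. The level is ωB97M-V/def2-TZVP//B3LYP-D3(BJ)/def2-SVP in the gas phase and the energies are given in free energy (low modes after Grimme, 1 atm), unless something else is named; a barrier is counted from the reactant at its lowest located minimum. Between `CC(=O)[C@H](c1ccccn1)[SiH](C)C` and `C/C(=C\c1ccccn1)O[SiH](C)C` the calculation finds a reaction energy in free energy (low modes after Grimme, 1 atm) between the separate, relaxed molecules of the two sides at ωB97M-V/def2-TZVP//B3LYP-D3(BJ)/def2-SVP in the gas phase that comes to -9.4 kcal/mol. The climb itself carries a barrier in free energy (low modes after Grimme, 1 atm) above the reactant at its lowest located minimum at ωB97M-V/def2-TZVP//B3LYP-D3(BJ)/def2-SVP in the gas phase that comes to 24.5 kcal/mol. The blind forecast of 27.0 kcal/mol for the barrier in free energy (low modes after Grimme, 1 atm) above the reactant at its lowest located minimum at ωB97M-V/def2-TZVP//B3LYP-D3(BJ)/def2-SVP in the gas phase came out 2.5 kcal/mol too high.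

On to the saddle point, which has a single imaginary frequency of 355i cm-1. Of the stretching of the two forming and breaking bonds in the imaginary mode, Si1-C3 makes up 61%. Take the breaking bond: the computed path has an Si1-C3 distance of 1.94 Å at the reactant end of the path, then an Si1-C3 distance of 2.27 Å at the transition state. The forecast of 2.25 Å for Si1-C3 came out 0.02 Å too short, which counts as a hit. For the forming bond the optimised end point has an Si1-O4 distance of 1.70 Å at the product end of the path, and the saddle point has an Si1-O4 distance of 1.98 Å at the transition state. The forecast of 2.05 Å for Si1-O4 came out 0.07 Å too long, which counts as a hit.

Next, the electrons. By bond order is meant the Wiberg bond order in the IAO basis, by charge the IAO charge, at B3LYP-D3(BJ)/def2-SVP. Silicon has a charge of 0.97 e on Si1 at the reactant end of the path, then a charge of 1.05 e on Si1 at the transition state. The oxygen has a charge of -0.42 e on O4 at the reactant end of the path, then a charge of -0.47 e on O4 at the transition state. The two bonds to silicon show Si1-O4 with a bond order of 0.42 and Si1-C3 with a bond order of 0.37. The carbon-carbon and carbon-oxygen bonds of the old carbonyl unit show C3-C6 with a bond order of 1.24 and C6-O4 with a bond order of 1.45. Along the path the bonds change in one stage. In terms of progress, Si1-O4 stands at 54% of its change in bond order at the transition state, and Si1-C3 stands at 53% of its change in bond order. On average the two forming and breaking bonds stand at 54% of their change in bond order. As for the look of the saddle point, the blind forecast that the transition state would be central holds: the transition state is central.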